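Read as drawn, `C=CC[N:9]=[N+:1]=[N-:2].C[C:7]1=[CH:3]C1>>C=CC[N:9]1[N:1]=[N:2][C@H:3]2C[C@@:7]12C` has an allyl group on N9, one end of the azide chain, and a methyl group on C7 of the alkene partner, whose other alkene carbon, C3, bears one hydrogen. As drawn, from left to right, this step is a 1,3-dipolar cycloaddition of an azide to an alkene.

The azide `C=CC[N:9]=[N+:1]=[N-:2]` is a chain of three nitrogen atoms, N9, N1 and N2, linked by double bonds, with a formal positive charge on the central N1 and a formal negative charge on the terminal N2. N9 bears the allyl group through its methylene carbon, and the allyl group ends in a carbon-carbon double bond of its own, which is drawn unchanged in the product. The partner `C[C:7]1=[CH:3]C1` is a cyclopropene: C7 and C3 are joined by the double bond of a three-membered ring, and a ring methylene carbon links them on the other side. C7 carries the methyl group and no hydrogen, while C3 carries a hydrogen and no carbon substituent outside the ring.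

Two bonds form. N9-C7 forms, joining the allyl-bearing nitrogen to the methyl-bearing carbon, and N2-C3 forms, joining the terminal nitrogen to the hydrogen-bearing carbon. N9-N1 drops to a single bond, and C7-C3 drops to a single bond. The bond between N1 and N2 is drawn double on both sides of the arrow, and the formal charges of the azide are gone from the drawing. The product `C=CC[N:9]1[N:1]=[N:2][C@H:3]2C[C@:7]21C` has a new five-membered ring of three nitrogen atoms and two carbon atoms, fused to the three-membered ring, which remains; C7 and C3 are now stereocentres.

Counted from the separated molecules: electronic energies, gas phase, geometries from B3LYP-D3(BJ)/def2-SVP throughout. At B3LYP/def2-SVP this step's barrier is 17.0 kcal/mol, at B3LYP-D3(BJ)/def2-SVP 10.0 kcal/mol: a move by -7.0 kcal/mol. The 443 steps of its class computed alike show -7.8 kcal/mol in the median for that change, eight of ten between -9.4 kcal/mol and -6.3 kcal/mol: this step lies inside that span. What to allow for on a next step of this class computed alike: 1.6 kcal/mol around the barrier at B3LYP/def2-SVP with the class's median added, as in eight of ten or more of these steps. Tried on this step: 9.2 kcal/mol expected, 10.0 kcal/mol found at B3LYP-D3(BJ)/def2-SVP: off by 0.8 kcal/mol, inside the allowance.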